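Question: for the step `[H]/N=[C:1](/N)[N+:3](=[C:9](C)C)[CH-:4]C>>[H]/N=[C:1](/N)[CH:4](C)[N:3]=[C:9](C)C`, how high is the barrier and what does the transition state look like?

The forecaster thought of a single shift in which C1 would walk from N3 to C4. The drawn structures set the scene. N3 carries a positive formal charge and a double bond to C9, and it is also bonded to C1 and to C4. C4 carries a negative formal charge, one hydrogen and a methyl group. C1 is bonded to two further nitrogens, one of them an imine nitrogen and the other an amino nitrogen. In the product C1 is bonded to C4 and no formal charges remain, so the C4-C1 bond forms and the C1-N3 bond breaks. N3 stays bonded to C4 and C9 in the product.

From the structures one would expect a transition state with C1 bridging N3 and C4 in a three-membered arrangement. The forecaster reasoned that the trigonal C1 could accept electron density from C4 into its pi system while the C1-N3 bond lengthened. It argued that the two nitrogens on C1 would donate into that same pi system (a mistake, since only the amino nitrogen donates, while the imine nitrogen accepts) and partly counteract this acceptance. Bridging should therefore be less favourable than for a carbonyl or aryl group in the same position. The forecaster judged the height of the barrier from that balance. It reasoned that a charge-separated reactant collapsing to a neutral product with a new carbon-carbon bond and what it mistook for a conjugated imine (the saturated C4 in fact isolates the C9-N3 double bond) should be strongly exothermic. That driving force should push the transition state toward the reactant side. The C1-N3 bond would then be stretched only in part, and the C4-C1 bond would still be long. The forecaster concluded that the transition state would be early.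

The calculation can now be taken item by item. The energies need a common footing: barriers are counted from the minimum at the reactant end of the path; unless something else is named they are given in electronic energy, in the gas phase, at ωB97M-V/def2-TZVP//B3LYP-D3(BJ)/def2-SVP. Over the whole step the calculation gives a reaction energy in electronic energy between the minima at the two ends of the path at ωB97M-V/def2-TZVP//B3LYP-D3(BJ)/def2-SVP in the gas phase that comes to -47.5 kcal/mol. The step has to cross a barrier in electronic energy above the minimum at the reactant end of the path at ωB97M-V/def2-TZVP//B3LYP-D3(BJ)/def2-SVP in the gas phase that comes to 28.5 kcal/mol. The blind forecast of 22.0 kcal/mol for the barrier in electronic energy above the minimum at the reactant end of the path at ωB97M-V/def2-TZVP//B3LYP-D3(BJ)/def2-SVP in the gas phase came out 6.5 kcal/mol too low.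

The geometry of the saddle point comes next, starting with the bond that forms. The optimised structures have C4-C1 measuring 1.54 Å at the product end of the path and C4-C1 measuring 1.91 Å at the transition state. The forecast of 2.10 Å for C4-C1 came out 0.19 Å too long. The other bond at C1 shows C1-N3 measuring 1.47 Å at the reactant end of the path and then C1-N3 measuring 1.52 Å at the transition state. The forecast of 1.95 Å for C1-N3 came out 0.43 Å too long.

Lengths are one measure of progress, and bond orders are another. For this second measure, bond orders are Wiberg bond orders in the IAO basis and charges are IAO charges, at B3LYP-D3(BJ)/def2-SVP. The saddle point has a C4-C1 bond order of 0.44 at the transition state and a C1-N3 bond order of 0.76. N3 keeps two further bonds to carbon, and they show a C4-N3 bond order of 1.06 and a C9-N3 bond order of 1.45.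

Next come the charges, atom by atom. The calculation assigns C4 with a charge of -0.21 e at the reactant end of the path and C4 with a charge of -0.12 e at the transition state. The migrating carbon has C1 with a charge of 0.35 e at the reactant end of the path and C1 with a charge of 0.34 e at the transition state. The atom it leaves has N3 with a charge of -0.01 e at the reactant end of the path and N3 with a charge of -0.12 e at the transition state.

How far has each bond come at the saddle point? C4-C1 has covered 46% of the way to its product bond order, and C1-N3 has covered 15% of the way to its product bond order. On average the two forming and breaking bonds stand at 31% of their change in bond order, with a synchronicity of 0.50 at the transition state. At the transition state, C4-C1 is further along than C1-N3. Along the path C4-C1 changes before C1-N3. Along the path the bonds change in one stage. As to where the transition state stands on the path, the blind forecast that the transition state would be early holds: the transition state is early.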